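Let us put the step on the board: `O=[C:3]1[CH2:6][C@:5](C2OCCO2)(C(F)(F)F)[O:4]1>>O=[C:3]=[CH2:6].FC(F)(F)[C:5](C1OCCO1)=[O:4]`.

Two bonds have to break here, C6-C5 and O4-C3, and no new bond forms between atoms that start apart. C6-C3 rises to a double bond, and C5-O4 rises to a double bond. Now let us walk round the ring as drawn. It has four members: from C3 we go to C6, from C6 to C5, from C5 to O4, and O4 joins back to C3. C3 is the carbonyl carbon, and it keeps its outer oxygen on both sides of the arrow. C6 is a methylene carbon. C5 bears no hydrogen: it carries the trifluoromethyl group and a five-membered ring with two oxygens, attached through the carbon that stands between those two oxygens. No atom in the drawing carries a formal charge. The two bonds that break are opposite edges of the ring, so the ring comes apart into two pieces, each with one oxygen of the old lactone. C3 and C6 leave as `C=C=O`. C5 and O4 leave as `[O:4]=[C:5](C1OCCO1)C(F)(F)F`, with both substituents of C5 still in place.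

As drawn, from left to right, this step is a [2+2] cycloreversion of a beta-lactone to a ketene and a carbonyl compound.

Three things are open for us at this board. How high does the path go? Where along it does the transition state lie? And do C6-C5 and O4-C3 change together, or one after the other?

We need our conventions in place for the numbers. Unless something else is named, an energy here is an electronic energy at B3LYP-D3(BJ)/def2-SVP in the gas phase, and a barrier is counted from the minimum at the reactant end of the path. The charges are IAO charges and the bond orders are of Wiberg's kind, in the IAO basis.

Let us begin at the low end of the stretch that interests us. Our eye goes to the two opposite edges of the ring, and at 2% of the stretch of the path in which the bonds change the electronic energy at B3LYP-D3(BJ)/def2-SVP in the gas phase is 12.8 kcal/mol above the minimum at the reactant end of the path, with C6-C5 at 1.54 Å (bond order 0.96), O4-C3 at 1.47 Å (0.91).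

Next we look for the top of the climb. Where does it stand on the way through the ring opening? The transition state comes at 57% of the stretch of the path in which the bonds change. Judged by how far the bond changes have come, the transition state is late. And how high is it? The calculation has a barrier in electronic energy above the minimum at the reactant end of the path at B3LYP-D3(BJ)/def2-SVP in the gas phase that comes to 53.7 kcal/mol. Beside it stands a barrier in electronic energy above the minimum at the reactant end of the path at ωB97M-V/def2-TZVP//B3LYP-D3(BJ)/def2-SVP in the gas phase that comes to 54.3 kcal/mol.

Now the third question, the one about the two edges of the ring. Do they go as a pair, or does one of them go on its own for a while? The path runs in one stage. Along the path O4-C3 changes before C6-C5. We can put a mark on the path for each of the two bonds: O4-C3 reaches half of its change at 34% of the stretch of the path in which the bonds change, and C6-C5 reaches half of its change at 60% of that stretch.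

We carry on along the path, to the far side of the saddle point. What we look at there is the same pair of edges, with C3 and C6 on one side of the drawing and C5 and O4 on the other. At 98% of the stretch of the path in which the bonds change the electronic energy at B3LYP-D3(BJ)/def2-SVP in the gas phase is 39.0 kcal/mol above the minimum at the reactant end of the path, with C6-C5 at 2.42 Å (bond order 0.11), O4-C3 at 2.70 Å (0.02). The point at 98% of that stretch is not the path's end: its energy stands 5.8 kcal/mol above the minimum at the product end of the path. The step as drawn comes with a 33.2 kcal/mol reaction energy in electronic energy between the minima at the two ends of the path at B3LYP-D3(BJ)/def2-SVP in the gas phase.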